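Note to self: read the drawing through, and only then touch the numbers. The step as drawn: `c1csc([C:6]#[N+:5][O-:8])c1.CC(C)N(C)[C:2]#[N:7]>>CC(C)N(C)[c:2]1[o:8][n:5][c:6](-c2cccs2)[n:7]1`. Partner A is `[O-:8][N+:5]#[C:6]c1cccs1`, which bears N5, C6 and O8, and partner B is `CC(C)N(C)[C:2]#[N:7]`, which bears C2 and N7. On partner A, C6 carries the thiophene ring and is triple-bonded to N5; N5 carries O8, with a formal plus charge on N5 and a formal minus charge on O8. On partner B, C2 is the cyano carbon and carries an amine nitrogen with a methyl and an isopropyl group, and N7 is the bare end of the cyano group. O8 and N7 carry no substituent, so each new connection joins a bare end to a substituted carbon.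

The step drawn here, read from left to right, is a 1,3-dipolar cycloaddition of a nitrile oxide to a cyano group.

Two bonds form, C6-N7 and O8-C2, and the new ring in the product has five atoms. C6-N5 and N7-C2 are triple bonds on the left and ring bonds on the right. Do the two new bonds form in one stage or in sequence? Which partner gives electrons?

At the transition state the reacting atoms form a ring of five atoms. The saddle point carries a single imaginary frequency of 393i cm-1. The optimised structure there has C6-N7 at 2.01 Å and O8-C2 at 2.39 Å at the transition state. The finished ring has C6-N7 at 1.37 Å at the product end of the path and O8-C2 at 1.35 Å.

The charges are IAO charges and the bond orders are of Wiberg's kind, in the IAO basis, at B3LYP-D3(BJ)/def2-SVP. How far has each new bond come? C6-N7 has made 26% of its change in bond order at the transition state, and O8-C2 has made 15% of its change in bond order. Along the path O8-C2 lags behind C6-N7. Among the bonds already present, the structure shows a bond order of 2.06 for C6-N5 at the transition state, a bond order of 2.43 for N7-C2 and a bond order of 1.35 for N5-O8. Along the path the bonds change in one stage, and this is an early transition state.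

Now the electrons, beginning with the frontier orbitals. The gap from the HOMO of partner A to the LUMO of partner B at B3LYP-D3(BJ)/def2-SVP, 7.2 eV, is larger than the gap from the HOMO of partner B to the LUMO of partner A at B3LYP-D3(BJ)/def2-SVP, 4.8 eV. And the charge itself? Partner B has given up 0.05 e of charge at the transition state, and partner A has taken up 0.05 e of charge at the transition state.

How high is the climb? The setting, unless another is named: electronic energy, ωB97M-V/def2-TZVP//B3LYP-D3(BJ)/def2-SVP, the gas phase, with a barrier measured from the separated molecules. The calculation gives a barrier of 12.1 kcal/mol in electronic energy above the separated molecules at ωB97M-V/def2-TZVP//B3LYP-D3(BJ)/def2-SVP in the gas phase. And where does the step end? The step closes with a reaction energy that comes to -67.7 kcal/mol in electronic energy between the separate, relaxed molecules of the two sides at ωB97M-V/def2-TZVP//B3LYP-D3(BJ)/def2-SVP in the gas phase.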